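`CCO[C:6](=[CH2:8])[CH2:5][O:1][C:9](OC)=[CH2:3]`

Two bonds carry this step: C3-C8 forms and O1-C5 breaks. The starting material is `C=C(COC(=C)OC)OCC`, and with labels on the reacting atoms it reads `CCO[C:6](=[CH2:8])[CH2:5][O:1][C:9](OC)=[CH2:3]`. O1 links the methylene C5 to C9, and C9 also holds a methoxy group and the terminal methylene C3. C5 is attached to C6, which holds an ethoxy group and the other terminal methylene, C8. Going round from C3 through C9, O1, C5 and C6 to C8 gives six atoms in a chain, with the two methylene ends free to meet. In the drawn structures C9-O1 rises to a double bond and C3-C9 drops to a single bond, so C9 ends as the carbon of a methyl ester. On the other side C5-C6 rises to a double bond and C6-C8 drops to a single bond. The product is `C=C(CCC(=O)OC)OCC`. At the transition state the reacting atoms form a ring of six atoms, in a chair shape.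

How high is the climb to that ring? And how far does the answer depend on which kind of energy, which method and which medium is quoted?

One convention comes ahead of the energies: unless something else is named, an energy here is an electronic energy at ωB97M-V/def2-TZVP on geometries from B3LYP-D3(BJ)/def2-SVP in the gas phase, and a barrier is counted from the reactant at its lowest located minimum. For this saddle point the calculation finds a barrier of 30.8 kcal/mol in electronic energy above the reactant at its lowest located minimum at ωB97M-V/def2-TZVP//B3LYP-D3(BJ)/def2-SVP in the gas phase.

Now the kind of energy. With vibrations in their ground state counted in, the result is a barrier of 29.2 kcal/mol in electronic energy with zero-point energy above the reactant at its lowest located minimum at ωB97M-V/def2-TZVP//B3LYP-D3(BJ)/def2-SVP in the gas phase. The thermal terms then lead to a barrier of 29.0 kcal/mol in enthalpy above the reactant at its lowest located minimum at ωB97M-V/def2-TZVP//B3LYP-D3(BJ)/def2-SVP in the gas phase. Next comes a barrier of 30.2 kcal/mol in free energy (harmonic, 1 atm) above the reactant at its lowest located minimum at ωB97M-V/def2-TZVP//B3LYP-D3(BJ)/def2-SVP in the gas phase. On the handling of the soft vibrations, going from electronic energy to free energy (low modes after Grimme, 1 atm) at B3LYP-D3(BJ)/def2-SVP in the gas phase lowers the barrier, counted from the reactant at its lowest located minimum, by 1.1 kcal/mol.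

The standard state of a free energy for a dissolved species is the agreed reference concentration at which every species is counted, in place of the reference pressure used for a gas.

Next, the method. Keeping the structures fixed, on the geometries optimised at B3LYP-D3(BJ)/def2-SVP, the saddle point's and those of the minima on both sides, the barrier in electronic energy above the reactant at its lowest located minimum in the gas phase comes to 24.9 kcal/mol at B3LYP-D3(BJ)/def2-SVP, 25.8 kcal/mol at B3LYP/6-31G(d), 22.6 kcal/mol at B3LYP-D3(BJ)/6-31G(d) and 30.8 kcal/mol at ωB97M-V/def2-TZVP. Against the geometry's own method, going from B3LYP-D3(BJ)/def2-SVP to B3LYP/6-31G(d)//B3LYP-D3(BJ)/def2-SVP, in electronic energy in the gas phase, moves the barrier, counted from the reactant at its lowest located minimum, by 0.9 kcal/mol, which counts as about the same. With the dispersion correction kept, going from B3LYP-D3(BJ)/def2-SVP to B3LYP-D3(BJ)/6-31G(d)//B3LYP-D3(BJ)/def2-SVP, in electronic energy in the gas phase, lowers the barrier, counted from the reactant at its lowest located minimum, by 2.3 kcal/mol.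

Then the medium. For the polar solvent, going from the gas phase to the SMD (solvation model based on density) continuum model of acetonitrile at B3LYP-D3(BJ)/def2-SVP, in electronic energy, moves the barrier, counted from the reactant at its lowest located minimum, by 0.0 kcal/mol, which counts as about the same. For the hydrocarbon solvent, going from the gas phase to the SMD (solvation model based on density) continuum model of toluene at B3LYP-D3(BJ)/def2-SVP, in electronic energy, moves the barrier, counted from the reactant at its lowest located minimum, by 0.1 kcal/mol, which counts as about the same.

The last version to quote for this rearrangement is a barrier of 29.7 kcal/mol in free energy (low modes after Grimme, 1 M) above the reactant at its lowest located minimum at ωB97M-V/def2-TZVP//B3LYP-D3(BJ)/def2-SVP in the gas phase.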